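The 3-furyl member: `C[C:2](=O)[O:4]/[C:5](C)=[CH:7]\[C:1](C)=[N:9]\c1ccoc1>>C[C:2](=O)[N:9](c1ccoc1)/[C:1](C)=[CH:7]\[C:5](C)=[O:4]`

The ethyl member: `CC/[N:9]=[C:1](C)/[CH:7]=[C:5](/C)[O:4][C:2](C)=O>>CC[N:9](/[C:1](C)=[CH:7]\[C:5](C)=[O:4])[C:2](C)=O`

Each of the two reactions drawn here, read from left to right, is a 1,5-shift of an acyl group from oxygen to nitrogen.

Both reactions share the same five-atom chain, O4, C5, C7, C1 and N9, with a methyl group on C5, a methyl group on C1 and a hydrogen on C7. An acetyl group is bonded to O4 through its carbonyl carbon, C2. Each reactant is an enol acetate that also holds an imine: C5 and C7 are joined by a double bond, and so are C1 and N9.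

In both reactions N9-C2 forms and O4-C2 breaks. C1-C7 rises to a double bond, and C5-O4 rises to a double bond. N9-C1 drops to a single bond, and C7-C5 drops to a single bond. C2 keeps its methyl group and its carbonyl oxygen.

The one group that is changed is the substituent on N9, and N9 is itself an atom that gains a bond, the new bond to C2. The 3-furyl member carries a furan ring there, joined through a ring carbon at position three. That ring has five ring atoms, one of them oxygen. The ethyl member carries a two-carbon chain there, joined through its methylene carbon.

Each product is an isomer of its reactant and an amide: N9 is bonded to C2, to C1 and to the changed group. C1 and C7 are joined by a double bond, and C5 bears a ketone carbonyl with O4 as its oxygen.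

A barrier means, for both members, the height above the reactant at its lowest located minimum; at 1.0 kcal/mol or less a gap counts as too close to call; one set of geometries, from the gas phase, serves both media; every barrier below is an electronic energy at B3LYP-D3(BJ)/def2-SVP.

The 3-furyl member's barrier stands at 7.2 kcal/mol and the ethyl member's at 5.4 kcal/mol in the gas phase: the ethyl member has the lower barrier, by 1.8 kcal/mol.

For the 3-furyl member the barrier in a conductor-like polarizable continuum model of acetonitrile is 6.2 kcal/mol, for the ethyl member it is 3.5 kcal/mol; the gap is 2.7 kcal/mol, and the lower barrier is the ethyl member's.

Between the gas phase and the conductor-like model of acetonitrile the two barriers move by -1.0 kcal/mol (the 3-furyl member) and -1.9 kcal/mol (the ethyl member); the gap between the two, counted as the ethyl member's barrier less the 3-furyl member's, changes from -1.8 kcal/mol to -2.7 kcal/mol, by 0.9 kcal/mol.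

Over 151 counted pairs, made of 137 reactions of this class, a gap moves by 0.7 kcal/mol in the median where a barrier moves by 1.1 kcal/mol (sizes alone), and by 1.5 kcal/mol or less in eight pairs of ten; of the 92 pairs with a called gap in the gas phase the order is the same in the conductor-like model of acetonitrile for 83, the other way round for none and too close to call for 9; this pair is among those counted.

Should a further pair of this class come up, the gap in the conductor-like model of acetonitrile is usually found within 1.5 kcal/mol of the gap in the gas phase; the barriers themselves move somewhat further: 1.1 kcal/mol in the median against 0.7 kcal/mol, less than twice as far; how true the continuum model is lies outside these numbers.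

With 0.9 kcal/mol, the move of this pair's gap lies within the allowance of 1.5 kcal/mol; the ethyl member has the lower barrier in the gas phase and in the conductor-like model of acetonitrile alike: the order holds.

How often such an estimate holds was counted on some computed cases of the class; for further cases it may hold less often.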